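At the reactant end of the path stand two molecules, an amine borane and a carbonyl compound. The reaction as drawn is `Cc1ccc([NH2+:3][BH3-:9])cc1.[CH2:6]=[O:2]>>Cc1ccc([NH:3][BH2:9])cc1.[CH3:6][OH:2]`. The step drawn here, read from left to right, is a transfer of two hydrogens from an amine borane to a carbonyl group.

Take the left side atom by atom. In `[BH3-:9][NH2+:3]c1ccc(C)cc1`, N3 carries the benzene ring with its methyl group in the para position, the boron B9, the hydrogen H3 and one further hydrogen. B9 carries H9 and two further hydrogens. As drawn, N3 has a formal positive charge and B9 a formal negative one. In `[CH2:6]=[O:2]`, C6 is joined to O2 by a double bond and carries two hydrogens of its own. On the right side stand `[BH2:9][NH:3]c1ccc(C)cc1` and `[CH3:6][OH:2]`. H9 has moved from B9 to C6 and H3 from N3 to O2, so H9-C6 and H3-O2 form, while B9-H9 and H3-N3 break. C6-O2 drops to a single bond. N3 and B9 stay joined, and each has given up one hydrogen.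

Two of the atoms in motion are hydrogens, H9 and H3, and each must leave one neighbour for another. Energies and bond orders enter here. Unless something else is named, an energy here is an electronic energy at B3LYP-D3(BJ)/def2-SVP in the gas phase, and a barrier is counted from the complex of the two partners. The bond orders are of Wiberg's kind, in the IAO basis and the charges are IAO charges.

Where along the path does the transition state lie? The transition state lies at 38% of the stretch of the path in which the bonds change. The bonds to look at there are H3-O2, H9-C6, H3-N3 and B9-H9. 38% into the stretch of the path in which the bonds change, the electronic energy at B3LYP-D3(BJ)/def2-SVP in the gas phase stands at 6.8 kcal/mol above the complex of the two partners; H3-O2 is 1.41 Å long (bond order 0.25), H9-C6 is 1.41 Å long (0.41), H3-N3 is 1.12 Å long (0.63), B9-H9 is 1.36 Å long (0.54).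

How high is this climb? The calculation finds a barrier in electronic energy above the complex of the two partners at B3LYP-D3(BJ)/def2-SVP in the gas phase that comes to 6.8 kcal/mol. Beside it stands a barrier in electronic energy above the complex of the two partners at ωB97M-V/def2-TZVP//B3LYP-D3(BJ)/def2-SVP in the gas phase that comes to 11.3 kcal/mol.

Is this transition state early or late? Judged by how far the bond changes have come at the transition state, 34% on average (under 40% early, over 60% late), the transition state is early; the per cent of the stretch says where it lies on the way, which is another measure.

Now the two hydrogens can be compared. How do the bonds at H9 stand against the bonds at H3 at the transition state? At the transition state, B9-H9 is further along than H3-N3, and at the transition state, H9-C6 is further along than H3-O2.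

And the two bonds at H3: do H3-O2 and H3-N3 change together or one after the other? Along the path H3-O2 and H3-N3 change together. Along the path the bonds change in one stage.

The next place to look is at the former H9 on C6 and the former H3 on O2. 98% into the stretch of the path in which the bonds change, the electronic energy at B3LYP-D3(BJ)/def2-SVP in the gas phase stands at 17.8 kcal/mol below the complex of the two partners; H3-O2 is 0.97 Å long (bond order 0.80), H9-C6 is 1.11 Å long (0.92), H3-N3 is 1.89 Å long (0.07), B9-H9 is 2.09 Å long (0.04).

The point at 98% of that stretch is not the path's end: its energy stands 6.1 kcal/mol above the minimum at the product end of the path. The calculation gives the step a -23.9 kcal/mol reaction energy in electronic energy between the minima at the two ends of the path at B3LYP-D3(BJ)/def2-SVP in the gas phase.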